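`C/[N+:8]([CH2-:3])=[CH:4]/[C:10](C)=[O:1].Cl[C:6]#[CH:9]>>C[N:8]1[CH2:3][C:6](Cl)=[CH:9][C@H:4]1[C:10](C)=[O:1]`

`C/[N+:8]([CH2-:3])=[CH:4]/c1ccc(F)cc1.Cl[C:6]#[CH:9]>>C[N:8]1[CH2:3][C:6](Cl)=[CH:9][C@H:4]1c1ccc(F)cc1`

The two reactions shown share their class: either one, taken from left to right as drawn, is a 1,3-dipolar cycloaddition of an azomethine ylide to an alkyne.

One group is swapped between the two reactions: the acetyl member has an acetyl group on C4, and the 4-fluorophenyl member has a 4-fluorophenyl group there. The left-hand side of each member holds two molecules. One is the ylide, a chain of C3, N8 and C4. C3 is a methylene end with a negative charge, N8 carries a methyl group and a positive charge, and C4 is joined to N8 by a double bond. The other molecule is chloroacetylene, with chlorine on C6, hydrogen on C9 and a triple bond between them. The right-hand side of each member holds one neutral molecule with a ring of five atoms: N8, C3, C6, C9 and C4. In both members, the right-hand side has two bonds that the left-hand side lacks: C4-C9 and C3-C6. No pair of atoms bonded on the left is apart on the right. C6-C9 is triple on the left and double on the right, and C4-N8 is double on the left and single on the right. The changed group is bonded directly to C4 on both sides, an atom whose bonds change. On the left, C4 is an end of the ylide chain. On the right, it is the ring carbon between N8 and C9, and a stereocentre.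

Right-hand side less left-hand side, taken between the separate, relaxed molecules of the two sides: that is either member's reaction energy; the same structures, those optimised in the gas phase, are used in both media; the level B3LYP-D3(BJ)/def2-SVP and electronic energy are common to the four reaction energies; a difference of 1.0 kcal/mol or less is too close to call; above that, the lower reaction energy is the more negative or less positive one.

In the gas phase, -75.4 kcal/mol is computed as the reaction energy of the acetyl member, -88.9 kcal/mol as that of the 4-fluorophenyl member: the 4-fluorophenyl member is lower in reaction energy by 13.5 kcal/mol.

Taken in a conductor-like polarizable continuum model of acetonitrile, the reaction energy is -70.5 kcal/mol in the acetyl member's case and -85.4 kcal/mol in the 4-fluorophenyl member's; the two differ by 14.9 kcal/mol, with the 4-fluorophenyl member the lower.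

On paper, the 4-fluorophenyl member's reaction forwards and the acetyl member's backwards add up to an exchange, whose energy is the 4-fluorophenyl member's reaction energy less the acetyl member's.

The shifts from the gas phase to the conductor-like model of acetonitrile are +4.9 kcal/mol (the acetyl member) and +3.5 kcal/mol (the 4-fluorophenyl member); the difference was -13.5 kcal/mol and becomes -14.9 kcal/mol: a change of 1.4 kcal/mol.

For this class the count runs over 545 pairs, which draw on 374 reactions: the median shift of a reaction energy is 4.2 kcal/mol in size, the median change of a difference 0.8 kcal/mol; eight in ten differences change by 1.5 kcal/mol or less; of 468 pairs with a lower member in the gas phase, that member is still the lower in the conductor-like model of acetonitrile in 444, the other one in none, and the call is too close in 24; this pair is part of that count.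

For a pair of the class that was not counted, the difference in the conductor-like model of acetonitrile can be put equal to the one in the gas phase, a rule that is off by 1.5 kcal/mol or less eight times out of ten; the ranking is kept in 444 of 468 ranked pairs; one reaction energy alone shifts by 4.2 kcal/mol in the median, at least double the 0.8 kcal/mol of a difference; agreement between the two settings is counted; the accuracy of the continuum model is a separate matter.

In this pair the difference changes by 1.4 kcal/mol, within the rule's 1.5 kcal/mol; in the gas phase as in the conductor-like model of acetonitrile, the lower reaction energy belongs to the 4-fluorophenyl member.

How often such an estimate holds was counted on some computed cases of the class; for further cases it may hold less often.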